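The bonds to account for in `COC(=O)O[C:4]1=[CH:9][C@@H:5](c2ccccc2)[S:7](=O)(=O)[CH2:8]1>>COC(=O)O[C:4](/[CH:9]=[CH:5]\c1ccccc1)=[CH2:8].O=[S:7]=O`: C5-S7 and C8-S7 break, and S7 leaves with its two oxygens as sulfur dioxide. No bond forms between atoms that start apart; the remaining changes are changes of bond order among the carbons. The reactant is a cyclic sulfone, and its ring has five atoms. Going round it once: S7 is joined to C5 and to C8, C8 to C4, C4 by a double bond to C9, and C9 to C5. Groups as drawn: C4 carries the oxygen of a methyl carbonate group. C9 has one hydrogen. C5 has a phenyl group and one hydrogen, and it is the one stereocentre of the reactant. C8 is a methylene with two hydrogens. With S7 gone, the ring is open and the four carbons form a chain: C5-C9 rises to a double bond, C4-C8 rises to a double bond, and C9-C4 drops to a single bond. The organic product is a diene. In it C8 is a terminal methylene end, and C5 has lost its stereocentre and is an alkene carbon, its double bond drawn (Z), with the phenyl group cis to C4.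

We have computed 34 reactions of this reaction's class ourselves and counted them into a card (the numbers of one class's reactions, counted together); as drawn, each of them is a cheletropic loss of sulfur dioxide from a 3-sulfolene to a diene; without exception they start from a 2-methyl-3-sulfolene with a group at position 3, or a 2-phenyl-3-sulfolene with a group at position 3 or 4; of each the card counts the path that forms the new stereogenic double bond in the (Z) form. Measured from the minimum at the reactant end of the path, every barrier here is an electronic energy at ωB97M-V/def2-TZVP//B3LYP-D3(BJ)/def2-SVP in the gas phase. With 33.0 kcal/mol as their median, eight of ten of the card's barriers fall between 31.9 kcal/mol and 37.2 kcal/mol. As an estimate for a member left out, the median of the others has a mean absolute error of 1.5 kcal/mol; for 74% of the members it lies within two kcal/mol. Made without this reaction, the estimate is 32.9 kcal/mol. The barrier that the calculation finds for this reaction is 34.0 kcal/mol. The range of eight in ten of the card's barriers has this one inside it. Estimate and calculation lie 1.1 kcal/mol apart, the estimate too low; on the mean the card errs by 1.5 kcal/mol, so this miss is the smaller. The card tells the two breaking bonds by their length: in each of its reactions the shorter one and the longer one; at the saddle point, the shorter breaking bond (C8-S7 here) spans 2.17 Å to 2.29 Å over the card's middle eight tenths, is estimated at 2.21 Å and calculated at 2.20 Å; the longer breaking bond (C5-S7 here) spans 2.36 Å to 2.52 Å over the card's middle eight tenths, is estimated at 2.41 Å and calculated at 2.53 Å.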